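`O=[N+]([O-])c1ccc([C:6]#[N+:9][CH2-:7])cc1.c1cc([C:8]#[CH:2])co1>>O=[N+]([O-])c1ccc([C:6]2=[N:9][CH2:7][CH:2]=[C:8]2c2ccoc2)cc1`

`c1ccc([C:6]#[N+:9][CH2-:7])cc1.c1cc([C:8]#[CH:2])co1>>c1ccc([C:6]2=[N:9][CH2:7][CH:2]=[C:8]2c2ccoc2)cc1`

The two reactions drawn here belong to one class: read from left to right, each is a 1,3-dipolar cycloaddition of a nitrile ylide to an alkyne.

Both reactions share the terminal alkyne `[CH:2]#[C:8]c1ccoc1`, in which a furan ring is bound to C8, the internal alkyne carbon, and C2 is the alkyne carbon that bears one hydrogen. Both also share the three-atom chain of the nitrile ylide. C6 is triply bonded to N9, which carries a formal positive charge, and N9 is singly bonded to C7, a methylene end with a formal negative charge. The same two bonds form in both reactions, C6-C8 and C7-C2, and no bond breaks as drawn. C8-C2 drops from a triple to a double bond, and the carbon-nitrogen triple bond of the ylide is drawn as a double bond in the product. The one group that is changed sits on C6, an atom that gains a bond: it is a phenyl ring in the phenyl member and a 4-nitrophenyl ring in the 4-nitrophenyl member. The nitro group stands para to the ring carbon bound to C6. The 4-nitrophenyl member gives `O=[N+]([O-])c1ccc([C:6]2=[N:9][CH2:7][CH:2]=[C:8]2c2ccoc2)cc1` and the phenyl member gives `[CH:2]1=[C:8](c2ccoc2)[C:6](c2ccccc2)=[N:9][CH2:7]1`. Each product holds a five-membered ring of C6, N9, C7, C2 and C8. In this ring C6 carries the aryl group and is double-bonded to N9, C7 is a methylene carbon between N9 and C2, and C2 is double-bonded to C8, which carries the furan ring.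

Every barrier below is computed at B3LYP-D3(BJ)/def2-SVP in the gas phase; gaps of 1.0 kcal/mol or less are left uncalled; the two barriers have one kind of zero: the separated molecules; no structure is optimised anew for the other kind of energy: geometries and harmonic frequencies are those of B3LYP-D3(BJ)/def2-SVP; for the free energies every molecule counts as an ideal gas at 1 atm and 298.15 K; at the saddle point the two molecules move as one: of two molecules' translation and rotation only one molecule's is left, and the free energy counts that loss where the electronic energy does not. In electronic energy, the 4-nitrophenyl member has a barrier of 3.2 kcal/mol and the phenyl member one of 4.6 kcal/mol: the two lie 1.4 kcal/mol apart, and the 4-nitrophenyl member has the lower barrier. In free energy one finds a barrier of 17.0 kcal/mol for the 4-nitrophenyl member and of 17.3 kcal/mol for the phenyl member; the gap, 0.3 kcal/mol, is too close to call. The change from electronic energy to free energy moves the 4-nitrophenyl member's barrier by +13.8 kcal/mol and the phenyl member's by +12.7 kcal/mol; the gap, the phenyl member's barrier less the 4-nitrophenyl member's, goes from +1.4 kcal/mol to +0.3 kcal/mol: a move of 1.1 kcal/mol. With 136 pairs of 153 reactions of this class counted, the sizes of the moves have these medians: 12.6 kcal/mol for a barrier, 0.5 kcal/mol for a gap; for eight of ten gaps the move is 1.1 kcal/mol or less; where the gap is called in electronic energy, in 99 pairs, the order holds in free energy in 86, turns in 1 and is too close to call in 12; this pair is among those counted. With a further pair of the class in view, take the gap in electronic energy as the estimate of the gap in free energy, usually to within 1.1 kcal/mol; against a gap's 0.5 kcal/mol, a barrier's own median move is 12.6 kcal/mol: twice as much or more; the 1.1 kcal/mol comes from the spread of the gaps' moves and holds nothing of the error of the harmonic treatment. For this pair the gap's move is 1.1 kcal/mol: within the 1.1 kcal/mol of eight in ten; and the order that is called in electronic energy cannot be called in free energy.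

How often such an estimate holds was counted on some computed cases of the class; for further cases it may hold less often.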